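I start from the drawing: `COC(=O)[C:1]([CH2:6][C@H:4](OC)[CH:5]=[CH2:9])=[CH2:8]>>COC(=O)[C:1](=[CH2:6])[CH2:8][CH2:9]/[CH:5]=[CH:4]/OC`.

C9-C8 has to form and C4-C6 has to break. C5-C4 rises to a double bond and C6-C1 rises to a double bond. C9-C5 drops to a single bond and C1-C8 drops to a single bond. In the reactant C4 carries the methoxy group and C1 carries the ester group. Both groups stay on their carbons. The product's C5-C4 double bond is drawn trans, and C1 now has its double bond to C6 in place of C8. The step drawn here, read from left to right, is a Cope rearrangement.

Now I fix my structures. The saddle point and the minima on both sides were optimised at B3LYP-D3(BJ)/def2-SVP. Every other level is a single point on those structures. At the saddle point the reacting atoms form a ring of six atoms, in a boat.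

I have three open questions. How high is the barrier at each level? What reaction energy does each level give? How large is each shift against the geometry's own level?

I set my terms: what follows is electronic energy at B3LYP-D3(BJ)/def2-SVP in the gas phase, with each barrier counted from the reactant at its lowest located minimum, wherever nothing else is named.

I begin with a barrier of 34.7 kcal/mol at B3LYP-D3(BJ)/def2-SVP in the gas phase, in electronic energy, above the reactant at its lowest located minimum. My next entry is a barrier of 38.8 kcal/mol at B3LYP/def2-SVP//B3LYP-D3(BJ)/def2-SVP in the gas phase, in electronic energy, above the reactant at its lowest located minimum. Now I take one functional with two basis sets. The calculation has a barrier of 37.3 kcal/mol at PBE0-D3(BJ)/def2-SVP//B3LYP-D3(BJ)/def2-SVP in the gas phase, in electronic energy, above the reactant at its lowest located minimum. Beside it I put a barrier of 37.2 kcal/mol at PBE0-D3(BJ)/def2-TZVP//B3LYP-D3(BJ)/def2-SVP in the gas phase, in electronic energy, above the reactant at its lowest located minimum. Two levels remain. One of them comes out with a barrier of 40.9 kcal/mol at M06-2X/6-311+G(d,p)//B3LYP-D3(BJ)/def2-SVP in the gas phase, in electronic energy, above the reactant at its lowest located minimum. The other closes the list with a barrier of 42.9 kcal/mol at ωB97X-D/6-311+G(d,p)//B3LYP-D3(BJ)/def2-SVP in the gas phase, in electronic energy, above the reactant at its lowest located minimum.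

Now the far side of the saddle point. I keep the order. I begin with a reaction energy of -4.1 kcal/mol at B3LYP-D3(BJ)/def2-SVP in the gas phase, in electronic energy, between the reactant and the product, each at its lowest located minimum. Next I note a reaction energy of -4.3 kcal/mol at B3LYP/def2-SVP//B3LYP-D3(BJ)/def2-SVP in the gas phase, in electronic energy, between the reactant and the product, each at its lowest located minimum. For the pair with one functional, I write down a reaction energy of -4.9 kcal/mol at PBE0-D3(BJ)/def2-SVP//B3LYP-D3(BJ)/def2-SVP in the gas phase, in electronic energy, between the reactant and the product, each at its lowest located minimum. Its partner has a reaction energy of -4.2 kcal/mol at PBE0-D3(BJ)/def2-TZVP//B3LYP-D3(BJ)/def2-SVP in the gas phase, in electronic energy, between the reactant and the product, each at its lowest located minimum. The remaining two give a reaction energy of -2.8 kcal/mol at M06-2X/6-311+G(d,p)//B3LYP-D3(BJ)/def2-SVP in the gas phase, in electronic energy, between the reactant and the product, each at its lowest located minimum. I close this list with a reaction energy of -3.4 kcal/mol at ωB97X-D/6-311+G(d,p)//B3LYP-D3(BJ)/def2-SVP in the gas phase, in electronic energy, between the reactant and the product, each at its lowest located minimum.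

Now the shifts, in the order I used for the barriers. I take the dispersion term on its own. At B3LYP-D3(BJ)/def2-SVP, in electronic energy, the D3(BJ) dispersion term lowers the barrier, counted from the reactant at its lowest located minimum, by 4.1 kcal/mol. I turn to the pair with two basis sets. Here, set against B3LYP-D3(BJ)/def2-SVP, PBE0-D3(BJ)/def2-SVP//B3LYP-D3(BJ)/def2-SVP raises the barrier, counted from the reactant at its lowest located minimum, by 2.6 kcal/mol; both barriers are in electronic energy in the gas phase. Beside that, set against B3LYP-D3(BJ)/def2-SVP, PBE0-D3(BJ)/def2-TZVP//B3LYP-D3(BJ)/def2-SVP raises the barrier, counted from the reactant at its lowest located minimum, by 2.5 kcal/mol; both barriers are in electronic energy in the gas phase. Two shifts are left on my list. The next one I write down plainly: set against B3LYP-D3(BJ)/def2-SVP, M06-2X/6-311+G(d,p)//B3LYP-D3(BJ)/def2-SVP raises the barrier, counted from the reactant at its lowest located minimum, by 6.2 kcal/mol; both barriers are in electronic energy in the gas phase. And I finish here: set against B3LYP-D3(BJ)/def2-SVP, ωB97X-D/6-311+G(d,p)//B3LYP-D3(BJ)/def2-SVP raises the barrier, counted from the reactant at its lowest located minimum, by 8.2 kcal/mol; both barriers are in electronic energy in the gas phase.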